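A student asks: which bonds are made and broken in `COC(=O)C[C:8]#[N+:2][S-:9].c1coc([C:4]#[CH:6])n1>>COC(=O)C[c:8]1[n:2][s:9][c:4](-c2ncco2)[cH:6]1`, and how much does the barrier of such a step depend on the way it is calculated?

Two bonds have to be made, C8-C6 and S9-C4, and two triple bonds, C8-N2 and C6-C4, have to give up bond order while their atoms stay joined. As drawn, from left to right, this step is a 1,3-dipolar cycloaddition of a nitrile sulfide to an alkyne.

Let us take the partners in turn. The nitrile sulfide is a chain of three reacting atoms: C8 is triply bonded to N2, and N2 is singly bonded to S9. As drawn, N2 carries a formal positive charge and S9 a formal negative charge. The two ends of the chain, C8 and S9, are the atoms that take up new bonds, and N2 in the middle takes up none. C8 also bears a methylene group, and that methylene carries a methyl ester.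

The other partner is a terminal alkyne. C6 is its end carbon and bears one hydrogen. C4 is its inner carbon and is joined to an oxazole ring, at the ring carbon that lies between the oxygen and the nitrogen of that ring. As drawn, the C8 end of the chain meets the hydrogen-bearing C6, and S9 meets C4. Nothing leaves: every atom of both partners ends up in the product.

What is new in the product is one five-membered ring, an isothiazole, with its nitrogen and sulfur side by side. In that ring C8 bears the methylene and its ester, C6 bears the hydrogen, C4 bears the oxazole, and S9 is bonded to N2 and C4.

Counted from the separated molecules: electronic energies, gas phase, geometries from B3LYP-D3(BJ)/def2-SVP throughout. At B3LYP/def2-SVP this step's barrier is 9.9 kcal/mol, at B3LYP-D3(BJ)/def2-SVP 2.9 kcal/mol: a move by -7.0 kcal/mol. The class's own record, 298 steps computed alike: a median move of -8.1 kcal/mol, eight of ten from -10.0 kcal/mol to -6.1 kcal/mol: this step lies inside that span. A next step of this class computed alike: its barrier at B3LYP/def2-SVP plus the class's median, give or take 2.0 kcal/mol, is what to expect at B3LYP-D3(BJ)/def2-SVP: it held in eight of ten or more of these steps. Held against this step: the sum, 1.8 kcal/mol, lies 1.1 kcal/mol from the barrier at B3LYP-D3(BJ)/def2-SVP, 2.9 kcal/mol: inside the allowance.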